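How high is the barrier to the ring motion in this molecule? The answer begins at the drawing. `c1c(C)nc(-n2c(C)cc(n2)C)nc1[NH:4][C@@H:1]1[CH2:8][CH2:5][C@@H:7]([CH2:6][CH2:2]1)[N+:3]([O-])=O` Structures and energies were computed with a neural network potential, OrbMol v2. The saturated carbon ring runs C1-C2-C6-C7-C5-C8 and closes through the C8-C1 bond. Two ring carbons carry substituents, and they face each other across the ring. C1 holds N4, an amino link that leads out to a pyrimidine. That pyrimidine bears a methyl group, and the carbon between its ring nitrogens holds a dimethylpyrazole, attached through a pyrazole nitrogen. The pyrazole methyl groups sit on the carbons next to its ring nitrogens. C7 holds N3, the nitrogen of a nitro group. C2, C6, C5 and C8 are methylene carbons and bear hydrogen alone. The pyrimidine arm and the nitro group ride on C1 and C7 while the ring folds beneath them. The motion is a cyclohexane ring leaving its chair. The drawing leaves the shape open. In which positions do N4 and N3 stand at the start? What forms are the two minima? How far does the ring pucker along the way, and how much energy separates the minima? In the chair, N4 on C1 is axial and N3 on C7 is equatorial. The path starts from this chair, which need not be the lower one. The two minima are a chair and a twist-boat. At the top the ring's puckering amplitude comes to 0.59 Å; it is 0.58 Å in the chair and 0.78 Å in the twist-boat. The potential imitates ωB97M-V in def2-TZVPD. The energies follow the same path, from the chair over the top and into the twist-boat. The scale is gas-phase electronic energy, from the starting form. From the chair, the ring crosses an 11.6 kcal/mol barrier. A single starting conformer underlies the barrier. The second minimum sits 5.7 kcal/mol above the first. The twist-boat faces a barrier of 5.9 kcal/mol for the way back. Other ways out of this chair, and the other chair, were not computed.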